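Let me start with what the forecaster had. It had the structures, the bonds that change, the level and the medium. It had no number from the calculation. I start from the same drawing.

The step is `CC(=O)[N-:4]/[N+:6](C)=[N:8]/C(F)(F)F.CS[C:5]#[CH:9]>>CS[C:5]1=[CH:9][N:4](C(C)=O)[N:6](C)[N:8]1C(F)(F)F`. The step drawn here, read from left to right, is a 1,3-dipolar cycloaddition of an azimine to an alkyne. Partner A is `CC(=O)[N-:4]/[N+:6](C)=[N:8]/C(F)(F)F`, which bears N4, N6 and N8, and partner B is `[CH:9]#[C:5]SC`, which bears C5 and C9.

I read the structures before anything else. N4 carries the acetyl group and the formal negative charge. N6 carries a methyl group and the formal positive charge. N8 carries the trifluoromethyl group. On the triple bond, C5 carries the methylthio group and C9 carries a hydrogen. N8-C5 forms and N4-C9 forms, so a five-membered ring closes. That much is certain from the drawing alone.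

Now the reasoning from the structures. The forecaster reasoned that the acetyl group would temper N4. It expected the trifluoromethyl group to drain density from N8. It expected the methylthio group to push density onto C9 and leave C5 comparatively poor in electrons. The forecaster concluded that neither new bond would enjoy a clean match. It reasoned that the barrier should reflect a reactive dipole tempered by the acetyl group. The forecaster expected N4-C9 to be the shorter partial bond, because N8-C5 would join the two atoms with the larger groups. It pictured two partial bonds still beyond bonding distance and an alkyne only beginning to bend. The transition state should therefore be central, midway along the path.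

Now the calculation. I will take geometry first, then bond orders, then energy. I commit to that sequence.

The path has a single stage. The saddle point has a single imaginary frequency of 373i cm-1. I go to N4-C9. The optimised structure has an N4-C9 distance of 2.04 Å at the transition state. The forecast of 2.15 Å for N4-C9 was 0.11 Å too long, which counts as a hit. Now the other new bond. The same structure holds an N8-C5 distance of 2.44 Å. The forecast of 2.45 Å for N8-C5 was 0.01 Å too long, which counts as a hit. For scale, the closed ring has an N4-C9 distance of 1.41 Å at the product end of the path and an N8-C5 distance of 1.44 Å.

Distances alone leave me short of a position on the path, so I need a second measure. The bond orders are of Wiberg's kind, in the IAO basis and the charges are IAO charges, at B3LYP-D3(BJ)/def2-SVP. How far have the new bonds come? The saddle point shows a bond order of 0.36 for N4-C9 at the transition state and a bond order of 0.22 for N8-C5. The bonds inside the partners stand at a bond order of 2.42 for C5-C9, a bond order of 1.24 for N8-N6 and a bond order of 1.30 for N4-N6. N4-C9 stands at 35% of its change in bond order, and N8-C5 stands at 22% of its change in bond order. On average the two forming bonds stand at 28% of their change in bond order. The step has a synchronicity of 0.78 at the transition state. The blind forecast that the transition state would be central does not hold: this is an early transition state.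

Does charge cross between the partners? Partner B has given up 0.13 e of charge at the transition state, and partner A has taken up 0.13 e of charge at the transition state. Which frontier pair stands closer? The gap from the HOMO of partner A to the LUMO of partner B at B3LYP-D3(BJ)/def2-SVP, 7.3 eV, is larger than the gap from the HOMO of partner B to the LUMO of partner A at B3LYP-D3(BJ)/def2-SVP, 3.8 eV.

Energy comes now, and I have saved it for the end on purpose. The level is ωB97M-V/def2-TZVP//B3LYP-D3(BJ)/def2-SVP in the gas phase and the energies are given in electronic energy, unless something else is named; a barrier is counted from the complex of the two partners. The whole step comes with a -49.6 kcal/mol reaction energy in electronic energy between the minima at the two ends of the path at ωB97M-V/def2-TZVP//B3LYP-D3(BJ)/def2-SVP in the gas phase. Then the height of the pass. In the calculation, keeping the structures of the saddle point and of the minima on both sides as B3LYP-D3(BJ)/def2-SVP gave them, the barrier in electronic energy above the complex of the two partners in the gas phase is 16.0 kcal/mol at B3LYP-D3(BJ)/def2-SVP, 14.8 kcal/mol at PBE0-D3(BJ)/def2-SVP, 21.2 kcal/mol at ωB97X-D/6-311+G(d,p), 22.5 kcal/mol at ωB97X-D/def2-TZVP and 21.2 kcal/mol at ωB97M-V/def2-TZVP. The blind forecast of 14.0 kcal/mol for the barrier in electronic energy above the complex of the two partners at ωB97M-V/def2-TZVP//B3LYP-D3(BJ)/def2-SVP in the gas phase was 7.2 kcal/mol too low.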